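`N#CC/[CH:4]=[S+:2]/[O-:1].COC(=O)C[C:6]#[CH:7]`

I start with the ring at the saddle point: five reacting atoms, O1, S2, C4, C6 and C7. The step as drawn is `N#CC/[CH:4]=[S+:2]/[O-:1].COC(=O)C[C:6]#[CH:7]>>COC(=O)C[C:6]1=[CH:7][O:1][S:2][C@@H:4]1CC#N`.

I read the left side. S2 carries a formal positive charge and O1 a formal negative one. C4 is double-bonded to S2, and it bears a methylene carrying the cyano group. In the other molecule, C6 and C7 share a triple bond. C7 is the terminal carbon, and C6 bears a methylene carrying the ester group.

Now the right side. Two bonds form: C4-C6 and O1-C7. C4-S2 drops to a single bond. C6-C7 is a double bond in the product. The drawn product has a ring in the order C6, C7, O1, S2, C4, and it has no formal charges.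

As drawn, from left to right, this step is a 1,3-dipolar cycloaddition of a sulfine (a thiocarbonyl oxide) to an alkyne. This sulfine has two forms, and this step starts from the one with the larger group on carbon across from the oxygen; its barrier and reaction energy count from that form alone.

The saddle point and the minima on both sides were optimised at B3LYP-D3(BJ)/def2-SVP. Every other level here is a single point on those geometries.

Two questions stay open. What does going to each other level do to the barrier? And how high is the barrier at each level?

I fix the convention now: the setting, unless another is named: electronic energy, B3LYP-D3(BJ)/def2-SVP, the gas phase, with a barrier measured from the separated molecules.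

I take the shifts in order, and I begin with the dispersion term. At B3LYP-D3(BJ)/def2-SVP, in electronic energy, the D3(BJ) dispersion term lowers the barrier, counted from the separated molecules, by 10.2 kcal/mol.

I move to the next name on my list. Going from B3LYP-D3(BJ)/def2-SVP to M06-2X/6-31G(d)//B3LYP-D3(BJ)/def2-SVP, in electronic energy in the gas phase, raises the barrier, counted from the separated molecules, by 3.2 kcal/mol.

The last two levels share one functional, with two basis sets. I take them one at a time. Going from B3LYP-D3(BJ)/def2-SVP to ωB97X-D/6-311+G(d,p)//B3LYP-D3(BJ)/def2-SVP, in electronic energy in the gas phase, raises the barrier, counted from the separated molecules, by 8.5 kcal/mol.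

Then the second of the pair. Going from B3LYP-D3(BJ)/def2-SVP to ωB97X-D/def2-TZVP//B3LYP-D3(BJ)/def2-SVP, in electronic energy in the gas phase, raises the barrier, counted from the separated molecules, by 14.5 kcal/mol.

Now the heights themselves, in the same order. The geometry's own level comes with a 7.3 kcal/mol barrier above the separated molecules, in electronic energy at B3LYP-D3(BJ)/def2-SVP in the gas phase. Next I write down a 17.5 kcal/mol barrier above the separated molecules, in electronic energy at B3LYP/def2-SVP//B3LYP-D3(BJ)/def2-SVP in the gas phase. Then comes a 10.5 kcal/mol barrier above the separated molecules, in electronic energy at M06-2X/6-31G(d)//B3LYP-D3(BJ)/def2-SVP in the gas phase. The pair opens with a 15.8 kcal/mol barrier above the separated molecules, in electronic energy at ωB97X-D/6-311+G(d,p)//B3LYP-D3(BJ)/def2-SVP in the gas phase. It closes with a 21.8 kcal/mol barrier above the separated molecules, in electronic energy at ωB97X-D/def2-TZVP//B3LYP-D3(BJ)/def2-SVP in the gas phase.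

One thing remains: the far end of the path. How does the product side lie at each level? I keep the same order and begin with a reaction energy of -72.1 kcal/mol between the separate, relaxed molecules of the two sides, in electronic energy at B3LYP-D3(BJ)/def2-SVP in the gas phase. Next I note a reaction energy of -62.2 kcal/mol between the separate, relaxed molecules of the two sides, in electronic energy at B3LYP/def2-SVP//B3LYP-D3(BJ)/def2-SVP in the gas phase. Then the calculation has a reaction energy of -76.1 kcal/mol between the separate, relaxed molecules of the two sides, in electronic energy at M06-2X/6-31G(d)//B3LYP-D3(BJ)/def2-SVP in the gas phase. The pair starts with a reaction energy of -67.1 kcal/mol between the separate, relaxed molecules of the two sides, in electronic energy at ωB97X-D/6-311+G(d,p)//B3LYP-D3(BJ)/def2-SVP in the gas phase. I end on a reaction energy of -56.5 kcal/mol between the separate, relaxed molecules of the two sides, in electronic energy at ωB97X-D/def2-TZVP//B3LYP-D3(BJ)/def2-SVP in the gas phase.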